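Bonds to track in `C[C:4](=O)[O:6]/[CH:1]=[CH:3]\[CH:8]=[N:5]\C1CCC1>>C[C:4](=O)[N:5](C1CCC1)/[CH:8]=[CH:3]\[CH:1]=[O:6]`: N5-C4 has to be made, O6-C4 has to be broken. As drawn, from left to right, this step is a 1,5-shift of an acyl group from oxygen to nitrogen. The reactant is the acetate of an enol. C4 carries a methyl group and a carbonyl oxygen, and its single bond to O6 ties the acetyl group to C1. Three carbons in a chain, C1, C3 and C8, each with one hydrogen, connect O6 to N5. The chain has a carbon-carbon double bond between C3 and C1, with O6 and C8 drawn cis across it, and an imine at its other end, where C8 is double-bonded to N5. N5 carries a cyclobutyl group. Note for later: the product is an amide at N5, with C4, the cyclobutyl group and C8 on that nitrogen, and an aldehyde at the far end of the chain. Along the chain, C8-C3 rises to a double bond and C1-O6 rises to a double bond. N5-C8 drops to a single bond, and C3-C1 drops to a single bond. The zero of every barrier is the reactant at its lowest located minimum; every structure stays as optimised in the gas phase; a solvent model changes the energy alone; the barriers told here are electronic energies, all at B3LYP-D3(BJ)/def2-SVP. For this step a barrier of 13.4 kcal/mol in the gas phase stands beside one of 11.0 kcal/mol in a conductor-like polarizable continuum model of acetonitrile; that makes a shift of -2.4 kcal/mol. In the class as counted, 155 steps, the median of the shifts is -1.8 kcal/mol, and -2.9 kcal/mol to -0.5 kcal/mol is the span of eight in ten; this step is one of the counted; it lies within that span. For a further step that belongs to this class, take 1.8 kcal/mol off its barrier in the gas phase to estimate the one in the conductor-like model of acetonitrile, plus or minus 1.3 kcal/mol, the farthest that the span runs from its median; no error of a continuum model is in that margin, only the spread of the shift; with 1.3 kcal/mol of margin on 1.8 kcal/mol, eight cases of ten share the sign of the shift, while its size runs from -2.9 kcal/mol to -0.5 kcal/mol. With this step's own numbers the rule reads 13.4 kcal/mol less 1.8 kcal/mol, or 11.6 kcal/mol; in the conductor-like model of acetonitrile the calculation finds 11.0 kcal/mol, and that leaves 0.6 kcal/mol, inside the margin; had nothing been taken off, 2.4 kcal/mol would lie between the two.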